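`C[CH:2]1[O:5][C:8](=O)[O:6]1`

A: Two bonds have to go. C2-O6 breaks and C8-O5 breaks. Nothing new is made between atoms that were apart.

B: Show me the ring they belong to.

A: The reactant is `C[CH:2]1[O:5][C:8](=O)[O:6]1`. C2 carries a methyl group and a hydrogen, and it is bonded to both ring oxygens, O5 and O6. C8 is bonded to the same two oxygens and also holds a carbonyl oxygen outside the ring. So the ring has four atoms: C2, O5, C8, O6.

B: And the two breaking bonds lie opposite each other in that ring, so the ring falls into two parts.

A: Yes. C2 keeps O5 and C8 keeps O6. C2-O5 rises to a double bond, which gives `CC=O`. C8-O6 rises to a double bond, which gives `O=C=O`. The reacting atoms at the transition state are the four ring atoms themselves.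

B: Then my questions are these. How high is the top of the path? Where along the bond changes does it lie? Does anything interrupt the route between ring and fragments?

A: Let us fix the terms, then walk the path from the ring end. For the bonds, by bond order is meant the Wiberg bond order in the IAO basis. For the heights, energies are given in electronic energy at B3LYP-D3(BJ)/def2-SVP in the gas phase, unless something else is named, and a barrier is counted from the minimum at the reactant end of the path.

B: Pick a point on the climb and look at the two ring bonds that are to break. How long are they there, and what has it cost?

A: The calculation gives a point on the way up: at 27% of the stretch of the path in which the bonds change the electronic energy at B3LYP-D3(BJ)/def2-SVP in the gas phase is 20.0 kcal/mol above the minimum at the reactant end of the path, with C2-O6 at 1.76 Å (bond order 0.65), C8-O5 at 1.55 Å (0.74).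

B: Now the top. Where does it come?

A: In the calculation the transition state comes at 50% of the stretch of the path in which the bonds change. Further, judged by how far the bond changes have come, the transition state is central.

B: And when is each of the two bonds at its midpoint of change?

A: The calculation puts it like this: C2-O6 is half changed at 43% of the stretch of the path in which the bonds change, and C8-O5 is half changed at 46% of that stretch.

B: I will leave those two values as they stand. Is there a resting place anywhere on the route?

A: According to the calculation, the path has a single stage.

B: Then the height of that one top is what matters for opening the ring. What is it?

A: The calculation on the path's own geometry gives a barrier of 29.1 kcal/mol in electronic energy above the minimum at the reactant end of the path at B3LYP-D3(BJ)/def2-SVP in the gas phase.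

B: Is there a second opinion on the same geometry?

A: There is, and it gives a barrier of 31.5 kcal/mol in electronic energy above the minimum at the reactant end of the path at ωB97M-V/def2-TZVP//B3LYP-D3(BJ)/def2-SVP in the gas phase.

B: Carry on past the top. At the product end I want to see what is left between C2 and O6 and between C8 and O5, and where the energy stands.

A: Near the end of the stretch the two fragments look like this in the calculation: at 98% of the stretch of the path in which the bonds change the electronic energy at B3LYP-D3(BJ)/def2-SVP in the gas phase is 4.7 kcal/mol above the minimum at the reactant end of the path, with C2-O6 at 2.21 Å (bond order 0.05), C8-O5 at 2.13 Å (0.07).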